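Which bonds have to be made and broken in `C/[CH:9]=[CH:6]/O.C[NH:1][CH:8]=O>>C[CH:9]([CH:6](O)[CH:8]=O)[NH:1]C`? The steps classed with this one are steps that start from two molecules, taken from a public data set and computed anew; they share one pattern of bonds with it: a carbon-carbon bond forms, a carbon-nitrogen bond forms, a carbon-nitrogen bond breaks and a carbon-carbon double bond becomes a single bond. Membership goes by the changing bonds and by which of them share an atom, not by what else the molecules bear; the largest member has 10 non-hydrogen atoms. Read the changes off the labels: C8-C6 forms, N1-C9 forms, N1-C8 breaks, and C6-C9 drops to a single bond. You can see at once that each of the four reacting atoms stands in two of these changes. What do you start from? Both partners are neutral molecules, with no formal charge on any atom. The one on the left is a chain of three carbons with a carbon-carbon double bond between C6 and C9, and a hydroxyl group at the end of the chain. Look at the two ends of that double bond: C6 carries the hydroxyl group and one hydrogen, C9 carries a methyl group and one hydrogen, and the methyl and hydroxyl groups are drawn trans. Now take the partner, an amide of formic acid: N1 carries a methyl group and one hydrogen, while C8 carries one hydrogen and a double bond to oxygen. At the saddle point the reacting atoms form a ring of four atoms: N1, C8, C6 and C9. What is new in the product? C6 now bears the aldehyde group of C8 beside its hydroxyl group, and C9 bears the methylamino group of N1 beside its methyl group. Barriers from the separated molecules, in electronic energy, in the gas phase, on geometries optimised at B3LYP-D3(BJ)/def2-SVP. At M06-2X/def2-TZVP this step's barrier is 59.0 kcal/mol, at ωB97M-V/def2-TZVP 57.9 kcal/mol: a move by -1.1 kcal/mol. Its class, 217 steps computed alike, has a median of -0.9 kcal/mol for that change, with eight of ten from -2.0 kcal/mol to +0.2 kcal/mol: this step lies inside that span. A median move of -0.9 kcal/mol is less than the scatter around it: the allowance counts for more than the median; for a next step of this class computed alike, add the class's median to its barrier at M06-2X/def2-TZVP and allow 1.1 kcal/mol either way for the barrier at ωB97M-V/def2-TZVP: the sum lay that near in eight of ten or more of the steps counted. This step's own barriers, 59.0 kcal/mol at M06-2X/def2-TZVP and 57.9 kcal/mol at ωB97M-V/def2-TZVP, differ by 1.1 kcal/mol; with the median added the sum reads 58.1 kcal/mol and misses by 0.2 kcal/mol: within the allowance. This step is one of the 217 steps counted.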